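Start with the bonds to be made and broken, and read them off the labels: `c1(-c2ccc(cc2)-n2nnc([c:8]2)OC[CH:5]=[CH2:2])cc(-c2ccccn2)nc(-c2ncccc2)c1>>c1cc(ncc1)-c1cc(-c2ccc(-n3[c:8]4[CH2:2][CH:5]COc4nn3)cc2)cc(n1)-c1ccccn1`. C2-C8 is the bond that has to form. Nothing breaks as drawn, and C2-C5 becomes single. The drawing shows a closure of a six-membered ring by an aryl radical on an allyl group.

What sits around the reacting atoms? C8 is a carbon of the triazole ring, and in the reactant it carries the unpaired electron. One neighbour of C8 is the ring nitrogen bearing the aryl group with its three pyridine rings. The other neighbour is the ring carbon bearing the oxygen of the allyl group. Which group stands next to C5? The methylene attached to that oxygen. C2 is the terminal carbon of the double bond. In the product, the unpaired electron sits on C5, and a new six-membered ring shares an edge with the triazole.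

Now picture the transition state. How far apart are the two carbons that bond? The saddle point has C2-C8 at 2.41 Å in the transition structure. Compare C2-C8 at 1.49 Å at the end of the path. And the double bond? You find C2-C5 at 1.33 Å at the path's reactant end, C2-C5 at 1.34 Å at the saddle and C2-C5 at 1.50 Å at the path's product end.

Now the energies, and here you need the setting: gas-phase electronic energy, with barriers measured from the reactant-side minimum. A neural network potential named OrbMol v2 provided the energies and geometries. How high is the climb to the saddle point? The computation yields a barrier that comes to 2.1 kcal/mol. And what about the product side? This step has a reaction energy of -45.9 kcal/mol from one end of the path to the other. The path was followed from one initial conformer. The potential approximates ωB97M-V/def2-TZVPD.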